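The forecaster thought of the charges before anything else. The left side of `C[S:9]C.CCC[CH2:5][Cl:2]>>CCC[CH2:5][S+:9](C)C.[Cl-:2]` has two neutral molecules, and the right side has a sulfonium cation and a chloride anion. The step drawn here, read from left to right, is a bimolecular alkylation of a sulfide by an alkyl halide to a sulfonium salt. Partner A is `C[S:9]C`, which bears S9, and partner B is `CCC[CH2:5][Cl:2]`, which bears Cl2 and C5. S9 carries two methyl groups. C5 is the end carbon of a butyl chain and carries Cl2. In the drawn structures, S9-C5 forms and C5-Cl2 breaks.

The forecaster reasoned that the sulfide would attack as a soft, neutral partner. It expected the two methyl groups to donate slightly. The forecaster judged C5 a primary carbon with no electronic activation. It expected chloride to be a moderate leaving group. It reasoned that charge would be created along the path. The forecaster expected the medium to stabilise the separating charges, but the transition state should still carry only partial charge. It concluded that neutral partners of this kind should react sluggishly. The forecaster inferred a figure for the barrier from that sluggishness. The forecaster reasoned that both changing bonds should be stretched at the transition state. It pictured the forming bond and the breaking bond each at a length of its own. It assumed a moderately strong attacker. The forecaster concluded that the transition state would be central.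

Now the calculation. Does anything stand between the two ends of the path? The path runs in one stage.

The next thing to pin down is the breaking bond. What is its length to begin with? In the calculation, the path starts with C5-Cl2 measuring 1.84 Å at the reactant end of the path. And at the transition state? The optimised structure shows C5-Cl2 measuring 2.40 Å at the transition state; the forecast of 2.30 Å for C5-Cl2 came out 0.10 Å too short, which counts as a hit.

The forming bond needs the same two questions, taken from its other end. The path ends with S9-C5 measuring 1.83 Å at the product end of the path. The computed geometry has S9-C5 measuring 2.55 Å at the transition state; the forecast of 2.50 Å for S9-C5 came out 0.05 Å too short, which counts as a hit.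

A length alone leaves something open, and what is still missing is a measure of the bonding itself. By bond order is meant the Wiberg bond order in the IAO basis, by charge the IAO charge, at B3LYP-D3(BJ)/ma-def2-SVP (with p functions on hydrogen). The calculation assigns a bond order of 0.35 for S9-C5 at the transition state and a bond order of 0.43 for C5-Cl2. Set against the ends of the path, S9-C5 has made 36% of its change in bond order. C5-Cl2 has made 55% of its change in bond order. The two forming and breaking bonds have made 46% of their change in bond order on average, with a synchronicity of 0.80 at the transition state. As to the position of this structure on the path, the blind forecast that the transition state would be central holds: this is a central transition state.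

What do the reacting atoms carry? Each has to be read at both places. For S9 the calculation pairs a charge of 0.04 e on S9 at the reactant end of the path with a charge of 0.25 e on S9 at the transition state. For C5 the pair is a charge of -0.19 e on C5 at the reactant end of the path and a charge of -0.09 e on C5 at the transition state. For Cl2 it is a charge of -0.20 e on Cl2 at the reactant end of the path and a charge of -0.67 e on Cl2 at the transition state. Counted by molecule, partner A has given up 0.28 e of charge at the transition state, and partner B has taken up 0.28 e of charge at the transition state.

Orbitals and energies remain, and before any of them can be weighed, their convention has to be fixed. The level is ωB97M-V/def2-TZVP//B3LYP-D3(BJ)/ma-def2-SVP (with p functions on hydrogen) in a conductor-like polarizable continuum model of acetonitrile and the energies are given in electronic energy, unless something else is named; a barrier is counted from the separated molecules; the geometries were optimised in that medium too.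

Which orbital pair stands closer? The calculation places the HOMO of partner A at -6.3 eV at B3LYP-D3(BJ)/ma-def2-SVP (with p functions on hydrogen) and the LUMO of partner B at 0.1 eV at B3LYP-D3(BJ)/ma-def2-SVP (with p functions on hydrogen). The gap from the HOMO of partner A to the LUMO of partner B at B3LYP-D3(BJ)/ma-def2-SVP (with p functions on hydrogen), 6.4 eV, is smaller than the gap from the HOMO of partner B to the LUMO of partner A at B3LYP-D3(BJ)/ma-def2-SVP (with p functions on hydrogen), 8.6 eV.

What does reaching the transition state cost each partner? The electronic distortion energy of partner B at B3LYP-D3(BJ)/ma-def2-SVP (with p functions on hydrogen) in a conductor-like polarizable continuum model of acetonitrile, 23.4 kcal/mol, is larger than that of partner A, 0.1 kcal/mol. And what do the two distorted partners give back when they meet? The answer is an electronic interaction energy of -10.7 kcal/mol between the two distorted partners at the transition state at B3LYP-D3(BJ)/ma-def2-SVP (with p functions on hydrogen) in a conductor-like polarizable continuum model of acetonitrile. The balance can then be written down: the 0.1 kcal/mol of electronic energy to distort partner A, the 23.4 kcal/mol of electronic energy to distort partner B and the electronic interaction energy of -10.7 kcal/mol between them add up to the barrier of 12.8 kcal/mol in electronic energy above the separated molecules at B3LYP-D3(BJ)/ma-def2-SVP (with p functions on hydrogen) in a conductor-like polarizable continuum model of acetonitrile.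

One height is still open. The calculation arrives at a 20.9 kcal/mol barrier in electronic energy above the separated molecules at ωB97M-V/def2-TZVP//B3LYP-D3(BJ)/ma-def2-SVP (with p functions on hydrogen) in a conductor-like polarizable continuum model of acetonitrile; the blind forecast of 26.0 kcal/mol for the barrier in electronic energy above the separated molecules at ωB97M-V/def2-TZVP//B3LYP-D3(BJ)/ma-def2-SVP (with p functions on hydrogen) in a conductor-like polarizable continuum model of acetonitrile came out 5.1 kcal/mol too high.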